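Study notes, the barrier of one saddle point. The step as drawn: `c1c(oc(c1)C[N:5]1C[C@@H]2[C@H](C1)CN(C(C(C)(C)C)=O)C2)[N+](=O)[O-].[CH2:9]([Br:1])C=C>>C=C[CH2:9][N@+:5]1(Cc2ccc([N+](=O)[O-])o2)C[C@H]2CN(C(=O)C(C)(C)C)C[C@H]2C1.[Br-:1]`. N5 is a ring nitrogen with three carbon neighbours: two ring methylenes, plus a methylene that links it to a furan ring carrying a nitro group. The bicyclic core has a second ring nitrogen, and that one bears an acyl group with a tert-butyl end. C9 is a methylene with Br1 on it and a vinyl group next to it. On the right side, N5-C9 forms, C9-Br1 breaks, N5 carries a formal positive charge and Br1 stands alone as bromide. The drawing shows a halide displacement at carbon by a tertiary amine.

What I want pinned down for later: how high is this saddle point, how many different numbers can be quoted for it, and what separates them?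

Convention for these notes: gas-phase electronic energy is meant, measured from the separate molecules, unless said otherwise. A neural network potential named OrbMol v2 produced structures and energies. Bare electronic energy comes first, and the calculation shows a 21.3 kcal/mol barrier, in electronic energy, above the separate molecules. The barrier rests on a single initial conformer.

Next kind of energy: free energy. A note to self on low modes after Grimme: each vibration's entropy is placed between that of a harmonic oscillator and that of a free rotor, the softer vibrations closer to the rotor, while zero-point energy and enthalpy stay harmonic. In free energy (1 atm, 298 K, Grimme's treatment of low modes), the barrier counted from the isolated molecules stands 15.7 kcal/mol higher than in electronic energy. The step then carries a 37.0 kcal/mol barrier, in free energy, above the isolated molecules.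

Now the zero. Two partners mean two places to begin the count: the separated molecules and the minimum they form together. Back in electronic energy, the computation finds a 27.3 kcal/mol barrier, in electronic energy, above the complex of the two partners. The electronic barrier is 6.0 kcal/mol higher from the partners' complex than from the isolated molecules. The free-energy partner of that number is a 30.2 kcal/mol barrier, in free energy, above the complex of the two partners. The potential approximates ωB97M-V in def2-TZVPD.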